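In the reaction `C/[CH:3]=[CH:8]/C(=[OH+])/[CH:4]=[CH:2]/C(F)(F)F>>C[C@H:3]1[CH+:8]C(O)=[CH:4][C@@H:2]1C(F)(F)F`, a methyl group stands on C3 and a trifluoromethyl group on C2, and these two carbons are the terminal atoms of the five-carbon chain that reacts. Each of them also carries one hydrogen. C8 and C4 carry one hydrogen each and no other substituent, and both are bonded to the central carbon of the chain, which bears the oxygen. That oxygen is joined to the central carbon by a double bond and carries a hydrogen and the formal positive charge of the reactant, so the reactant is a ketone protonated at oxygen, with an alkene on each side of the carbonyl carbon. C3 is doubly bonded to C8, and C2 is doubly bonded to C4. The three fluorines sit on the carbon attached to C2, one carbon removed from the reacting atoms. As drawn, from left to right, this step is a Nazarov cyclisation.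

Read from left to right, the two ends of the chain become bonded: C3-C2 forms, and it is the one new bond of the step. C3-C8 drops to a single bond. C4-C2 drops to a single bond. No bond of the reactant is lost outright. The chain closes into a five-membered ring of carbons, whose members in ring order are C3, C8, the central carbon, C4 and C2. In the drawn product the central carbon bears a hydroxyl group, its bond to oxygen is drawn single, and a double bond joins it to C4. The formal positive charge now stands on C8, which has one hydrogen and two ring neighbours. C3 and C2 are neighbouring ring carbons drawn as stereocentres: C3 holds the methyl group and a hydrogen, and C2 holds the trifluoromethyl group and a hydrogen.

Energies are electronic, at B3LYP-D3(BJ)/def2-SVP in the gas phase, counted from the minimum at the reactant end of the path; how far a bond has come means the share made of its change in Wiberg bond order between the path's two ends. 20.5 kcal/mol up to the saddle point, +4.4 kcal/mol from end to end of the path. The saddle point in numbers: C3-C2 2.05 Å (bond order 0.45). 45%: so far the forming bond has come at the saddle point; over 48 steps of the class, computed alike, the median is 43%, and the middle eight tenths run from 32% to 51%: this step lies inside that span. Up to a reaction energy of -4.2 kcal/mol, their median, these steps make up the half with the lower reaction energies, with saddle points at a median of 36%; the other half at 48%: in this class the bonds have come less far at the saddle points of the steps with the lower reaction energies; this step is of the half with the higher reaction energies. Its class beside two others computed alike, in the order of their median reaction energies; each gives that median and the median of how far the bonds have come at the saddle points: an addition of a singlet carbene to an alkyne (a cyclopropene forms), 83 steps: -66.5 kcal/mol, 25%; a 1,3-dipolar cycloaddition of a diazo compound to an alkene, 674 steps: -23.3 kcal/mol, 34%; this step's class, 48 steps: -4.2 kcal/mol, 43%. Eight of ten or more of the steps of this step's class keep within 11 points of its median; allow for as much on a next step of the class; less far the lower that next step's reaction energy. At the more reliable ωB97M-V/def2-TZVP the median reaction energy for the 1,3-dipolar cycloaddition of a diazo compound to an alkene would be about -31 kcal/mol in place of -23.3 kcal/mol.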